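One bond has to be made and one broken in `C1CC1[c:8]1[cH:1][cH:6][cH:7][c:9]([O:4][CH2:10][CH:3]=[CH2:13])[cH:11]1>>C1CC1[C:8]1=[CH:1][CH:6]=[CH:7][C:9](=[O:4])[C@@H:11]1[CH2:13][CH:3]=[CH2:10]`: C11-C13 forms and O4-C10 breaks. The left side is a benzene ring with two substituents. O4 stands on C9 and carries the allyl chain of C10, C3 and C13, and C8 carries a cyclopropyl group. C9 and C8 are both joined to C11, the ring carbon between them, which bears a hydrogen. The chain is held to oxygen through its methylene end C10, and its double bond lies between C3 and C13, so C13 is the free terminus. The new bond runs from that terminus to C11, so the chain in the product is attached through the end opposite to the one that was on oxygen. C7, the other ring carbon beside C9, takes no new bond to the chain.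

The other changes can be read by setting the two sides against each other. In the chain, C10-C3 rises to a double bond and C3-C13 drops to a single bond. At oxygen, C9-O4 rises to a double bond, which makes C9 a carbonyl carbon. In the ring, C11-C9 and C7-C9 drop to single bonds and C8-C11 drops to a single bond, and C11 ends with four single bonds: to C9, C8, C13 and its hydrogen. Further round, C7-C6 rises to a double bond, C6-C1 drops to a single bond and C1-C8 rises to a double bond, so the product is a cyclohexadienone with a stereocentre at C11. No hydrogen moves in this step, and the cyclopropyl group stays as it is on C8. At the saddle point, six of the ten labelled atoms, O4, C10, C3, C13, C11 and C9, form a ring with a chair shape, and C7-C9, C7-C6, C6-C1, C1-C8 and C8-C11 lie outside it.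

Energies are electronic, at B3LYP-D3(BJ)/def2-SVP; the barrier is counted from the minimum at the reactant end of the path; each number in a solvent rests on single points at the gas-phase geometries and is set against the gas phase; 0.5 kcal/mol or less counts as about the same. The calculation finds a barrier of 33.1 kcal/mol in the gas phase for this step. For acetonitrile, the conductor-like model lowers the barrier by 1.6 kcal/mol; SMD lowers it by 0.9 kcal/mol. For toluene, the conductor-like model lowers the barrier by 0.8 kcal/mol; SMD lowers it by 0.4 kcal/mol: the second counts as about the same as in the gas phase. In the conductor-like model the barrier comes out 0.8 kcal/mol lower in acetonitrile than in toluene. Charges are IAO charges. The labelled atoms are C1, C6, C7, C8, C9 and C11 of the carbon ring as drawn, O4 on C9, and C10, C3 and C13 of the allyl chain, and the bonds that change at them are C11-C13, O4-C10, C9-O4, C10-C3, C11-C9, C3-C13, C8-C11, C7-C9, C7-C6, C6-C1 and C1-C8. The labelled atoms bear 0.20 e more charge, whatever its sign, at the transition state than at the reactant end of the path. Take 100 steps computed alike whose labelled atoms bear over 0.10 e more charge, signs aside, at the transition state: acetonitrile in the conductor-like model lowers the barrier in 64 of them, leaves it about the same in 20 and raises it in 16; this step is among the 64 with the lower barrier; in SMD acetonitrile lowers this step's barrier.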